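How far along its path does the saddle point of `N#C/[CH:6]=[CH:7]/[CH2:8][Si:2](F)(F)F>>N#C[C@@H:6]([CH:7]=[CH2:8])[Si:2](F)(F)F` lie, and where does that stand among steps of its kind?

Let us begin with what has to be made and broken: Si2-C6 forms and Si2-C8 breaks. Without the labels, the molecule on the left is `N#C/C=C/C[Si](F)(F)F` and the one on the right is `C=C[C@H](C#N)[Si](F)(F)F`. The step drawn here, read from left to right, is a 1,3-silyl shift of an allylsilane.

Take the left-hand molecule atom by atom. Si2 carries three fluorine atoms and one carbon, C8. C8 is a methylene carbon with two hydrogens, and it is joined to C7. C7 and C6 share the double bond, and each of them has one hydrogen. C6 also bears the cyano group, attached through the cyano carbon. The cyano group and C8 are drawn on opposite sides of that double bond.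

Now the right-hand molecule. Si2 keeps its three fluorine atoms, and its one carbon is now C6. C6 has become a saturated carbon with four different substituents: one hydrogen, the cyano group, the trifluorosilyl group and C7. It is a stereocentre, drawn as one configuration. C7 and C8 now share the double bond, and C8 is a methylene end with its two hydrogens.

Compare the two drawings along the chain of three carbons. C8-C7 rises to a double bond. C7-C6 drops to a single bond. The double bond changes place along the chain while silicon passes from one end of that chain to the other. Nothing else changes: no hydrogen moves, the cyano group stays on C6, and no fluorine leaves Si2.

So this is what the step bears at its reacting atoms. The silicon carries three fluorine atoms. The carbon that receives it, C6, carries the cyano group and one hydrogen. The middle carbon, C7, carries one hydrogen. The carbon that gives the silicon up, C8, carries two hydrogens and no other group.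

Energies are electronic, at B3LYP-D3(BJ)/def2-SVP in the gas phase, counted from the minimum at the reactant end of the path; how far a bond has come means the share made of its change in Wiberg bond order between the path's two ends. 47.2 kcal/mol up to the saddle point, +7.4 kcal/mol from end to end of the path. At the saddle point Si2-C6 measures 2.21 Å (bond order 0.31) and Si2-C8 measures 2.23 Å (bond order 0.30). There the two forming and breaking bonds have come 52% of their way on the mean; in its class, 151 steps computed alike, the median is 51% and eight of ten lie between 49% and 53%: this step lies at the upper edge of that span, within a point of its end. Cut in two at their median reaction energy, +4.1 kcal/mol, these steps stand so: the less uphill half has its saddle points at a median of 51%, the other half at 52%: within a point of each other: in this class the two halves do not part; this step is of the more uphill half. Three classes computed alike, in the order of their median reaction energies, each with that median and with the median of how far the bonds have come at its saddle points: a 1,3-dipolar cycloaddition of a nitrile sulfide to a nitrile, 58 steps: -51.9 kcal/mol, 20%; a [2+2] cycloaddition of a ketene with an alkene to a cyclobutanone, 53 steps: -28.4 kcal/mol, 41%; this step's class, 151 steps: +4.1 kcal/mol, 51%. Of every 100 steps of this step's class 0 have the bond in Si2-C6's place further along at the saddle point, 98 the one in Si2-C8's place, and in 2 the two are level or no call can be made; in this step Si2-C8 is the further along. On a next step of this step's class allow for 2 points to either side of the class's median: eight of ten or more of its steps lie within that.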